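The question is which bonds change in the reaction `c1cc([C:2]2=[CH:1][CH2:7][CH2:6]2)co1>>c1cc([C:2]([CH:1]=[CH2:7])=[CH2:6])co1` and how high the barrier of this step is. The reactant, `c1cc([C:2]2=[CH:1][CH2:7][CH2:6]2)co1`, is a cyclobutene that carries a furan ring on one of its two alkene carbons. That carbon is C2. It bears no hydrogen, and its three bonds within the drawing go to the furan ring, to C1 and to C6. The furan ring is attached through a carbon that is separated from the ring oxygen by one further carbon. C1, the other alkene carbon, carries one hydrogen and is joined to the methylene carbon C7. C7 is joined to a second methylene carbon, C6, and C6 closes the ring back to C2. The four-membered ring therefore runs C2, C1, C7, C6, with one double bond and three single bonds. The bond across the ring from the double bond is C6-C7, which joins the two methylene groups.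

The product, `c1cc([C:2]([CH:1]=[CH2:7])=[CH2:6])co1`, is a diene with the same four carbons in an open chain, in the order C6, C2, C1, C7. The furan ring stands on C2, one of the two inner carbons of this chain, and the two methylene groups are now its two ends. Reading one drawing against the other, C6-C7 breaks and the ring opens. C6-C2 rises to a double bond, C1-C7 rises to a double bond, and C2-C1 drops to a single bond. No hydrogen moves: each methylene carbon keeps its two hydrogens and C1 keeps its one. No atom enters or leaves, so the product is an isomer of the reactant, and the furan ring is drawn alike on both sides.

No structure was relaxed in a solvent: each number there rests on single points at the gas-phase geometries and is set against the gas phase; energies are electronic, at B3LYP-D3(BJ)/def2-SVP, the barrier counted from the minimum at the reactant end of the path; 0.5 kcal/mol or less counts as about the same. The calculation gives this ring opening a barrier of 35.1 kcal/mol in the gas phase. In the conductor-like model acetonitrile leaves the barrier unchanged to the tenth of a kcal/mol and toluene leaves it unchanged to the tenth of a kcal/mol: both count as about the same as in the gas phase. In SMD acetonitrile raises the barrier by 1.0 kcal/mol and toluene raises it by 1.1 kcal/mol. For toluene SMD leaves the barrier 1.1 kcal/mol above the conductor-like model's, the larger of the two gaps between the models. By charge is meant the IAO charge. The labelled atoms are the ring carbons of the cyclobutene as drawn, C1, C2, C6 and C7, where C6-C7 breaks, C6-C2 and C1-C7 each rise to a double bond, and C2-C1 drops to a single bond. At the transition state the labelled atoms bear about as much charge, signs aside, as at the reactant end of the path. Of every 100 steps computed alike whose labelled atoms bear about as much charge, signs aside, at the transition state, acetonitrile in the conductor-like model lowers the barrier in 51, leaves it about the same in 33 and raises it in 16: this step is one of the 33 with about the same barrier; in SMD acetonitrile raises this step's barrier.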